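Let us begin at the board with what the drawing gives us. Here is the reaction of the trifluoromethyl member, `C[N+:4](=[CH2:5])[N-:6]C(=O)C(F)(F)F.FC(F)C[C:9]#[CH:3]>>C[N:4]1[CH2:5][CH:3]=[C:9](CC(F)F)[N:6]1C(=O)C(F)(F)F`. The first molecule, `[CH2:5]=[N+:4](C)[N-:6]C(=O)C(F)(F)F`, has a methylene end, C5, bonded to N4, and N4 also bears a methyl group. Its other end, N6, carries the acyl group. The alkyne, `[CH:3]#[C:9]CC(F)F`, has a terminal carbon, C3, and C9 bears the chain that ends in the difluoromethyl group. We draw the new bonds: C5-C3 forms, N6-C9 forms, C5-N4 drops to a single bond, and C3-C9 drops to a double bond.

Now the one change. The methoxy member starts from `[CH2:5]=[N+:4](C)[N-:6]C(=O)OC`. The carbonyl carbon bonded to N6 bears a methoxy group there and a trifluoromethyl group in the other member. The changed group therefore stands one atom beyond N6, next to an atom that gains a bond.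

What could the structures alone suggest? The forecaster reasoned that a methoxy group would feed lone-pair density into the carbonyl and leave N6 nucleophilic. It expected the trifluoromethyl group to draw charge away from N6 and to lower the occupied orbital of the dipole. The forecaster argued that the dipole would act as the nucleophilic partner toward this alkyne. It reasoned that a weakened N6 should raise the barrier. It also thought that the trifluoroacetyl group would stabilise the starting dipole and that part of this would be given up at the transition state. The forecaster concluded that the methoxy member would have the lower barrier, and it guessed the size of that gap too.

The setting, unless another is named: electronic energy, ωB97M-V/def2-TZVP//B3LYP-D3(BJ)/def2-SVP, the gas phase, with a barrier measured from the separated molecules. The blind forecast that the methoxy member would have the lower barrier holds: the barrier in electronic energy above the separated molecules at ωB97M-V/def2-TZVP//B3LYP-D3(BJ)/def2-SVP in the gas phase for the methoxy member, 3.7 kcal/mol, is lower than that for the trifluoromethyl member, 7.9 kcal/mol. On the size of the gap, the blind forecast of 2.5 kcal/mol for the gap by which the methoxy member would lie below the other, both barriers taken in electronic energy above the separated molecules at ωB97M-V/def2-TZVP//B3LYP-D3(BJ)/def2-SVP in the gas phase, came out 1.7 kcal/mol too small, which counts as a hit. Between the two members, the barrier in electronic energy above the separated molecules at ωB97M-V/def2-TZVP//B3LYP-D3(BJ)/def2-SVP in the gas phase of the trifluoromethyl member lies 4.2 kcal/mol above that of the methoxy member.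

Let us look at the two transition states, one bond at a time. The acyl group stands on N6. We start with N6-C9. N6-C9 at the transition state of the trifluoromethyl member, 2.58 Å, is longer than that bond at the transition state of the methoxy member, 2.46 Å. Now C5-C3, at the methylene end of the first molecule. C5-C3 at the transition state of the methoxy member, 2.19 Å, is longer than that bond at the transition state of the trifluoromethyl member, 2.05 Å.

We need a definition for the next step: by bond order is meant the Wiberg bond order in the IAO basis, at B3LYP-D3(BJ)/def2-SVP. How far have the two forming bonds come? The mean share of their change in bond order that the two forming bonds have made at the transition state of the methoxy member, 24%, and that at the transition state of the trifluoromethyl member, 28%, are about the same. Where do the transition states stand on the path? The transition state is early in both members. Within one member we can also ask which bond is further along. At the transition state of the trifluoromethyl member, N6-C9 is less advanced than C5-C3. How evenly do the two bonds change across the pair? The synchronicity at the transition state of the trifluoromethyl member, 0.56, is smaller than that at the transition state of the methoxy member, 0.72.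

Where does the step end? The reaction energy in electronic energy between the separate, relaxed molecules of the two sides at ωB97M-V/def2-TZVP//B3LYP-D3(BJ)/def2-SVP in the gas phase for the trifluoromethyl member, -60.5 kcal/mol, is higher than that for the methoxy member, -69.4 kcal/mol. Now the barriers again, taken at the level of the geometries: the barrier in electronic energy above the separated molecules at B3LYP-D3(BJ)/def2-SVP in the gas phase for the methoxy member, -2.4 kcal/mol, is lower than that for the trifluoromethyl member, 0.5 kcal/mol.

Does the C5-C3 distance at the transition state go along with the barrier in this pair?

In this pair the lower barrier in electronic energy above the separated molecules at ωB97M-V/def2-TZVP//B3LYP-D3(BJ)/def2-SVP in the gas phase goes with the longer C5-C3 distance at the transition state.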